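`C[O:1][C:8]1=[N:2][CH:3]1C.O=[C:7]=[O:9]`

Four bonds have to be rewritten before anything can be said about cost. C7-O1 forms and C3-O9 forms; C3-N2 breaks and O1-C8 breaks. The starting molecules are `C[O:1][C:8]1=[N:2][CH:3]1C` and `O=[C:7]=[O:9]`, the product is `C[O:1][C:7](=O)[O:9][CH:3](C)[C:8]#[N:2]`.

What do the drawn structures say by themselves? In the first molecule C8, N2 and C3 make up a three-membered ring, and the methoxy oxygen O1 hangs on C8. In the product that small ring is gone. O1 now sits on C7, the carbon that came in with the second molecule, and O9 sits on C3. C8 keeps only C3 and N2 as neighbours, and C8-N2, drawn double at the start, rises to a triple bond as the cyano group appears. C7-O9, drawn double at the start, drops to a single bond. At the saddle point the reacting atoms form a ring of six atoms: O1, C7, O9, C3, N2 and C8.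

A sceptic now asks three things. How high is the barrier? From which zero is it counted, and on whose geometries? By how much does the answer differ when the level is changed while the geometries are kept?

The convention comes before any energy: barriers are counted from the separated molecules; unless something else is named they are given in electronic energy, in the gas phase, at B3LYP-D3(BJ)/def2-SVP. The geometries, the saddle point's and those of the minima on both sides, were optimised at that level, and every other level is a single point on them.

With the zero fixed, the reaction shows a barrier in electronic energy above the separated molecules at B3LYP-D3(BJ)/def2-SVP in the gas phase that comes to 45.0 kcal/mol.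

What remains when the same basis set is kept and the dispersion term is left off? The answer is a barrier in electronic energy above the separated molecules at B3LYP/def2-SVP//B3LYP-D3(BJ)/def2-SVP in the gas phase that comes to 50.3 kcal/mol. Against the geometry's own level, going from B3LYP-D3(BJ)/def2-SVP to B3LYP/def2-SVP//B3LYP-D3(BJ)/def2-SVP, in electronic energy in the gas phase, raises the barrier, counted from the separated molecules, by 5.2 kcal/mol.

What does the next level in the set give? Here the calculation finds a barrier in electronic energy above the separated molecules at M06-2X/def2-TZVP//B3LYP-D3(BJ)/def2-SVP in the gas phase that comes to 58.2 kcal/mol. As a difference, going from B3LYP-D3(BJ)/def2-SVP to M06-2X/def2-TZVP//B3LYP-D3(BJ)/def2-SVP, in electronic energy in the gas phase, raises the barrier, counted from the separated molecules, by 13.2 kcal/mol.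

One level is still to be asked, and it yields a barrier in electronic energy above the separated molecules at ωB97M-V/def2-TZVP//B3LYP-D3(BJ)/def2-SVP in the gas phase that comes to 54.2 kcal/mol. For this one, going from B3LYP-D3(BJ)/def2-SVP to ωB97M-V/def2-TZVP//B3LYP-D3(BJ)/def2-SVP, in electronic energy in the gas phase, raises the barrier, counted from the separated molecules, by 9.2 kcal/mol.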